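On seeing `O=c1c(/[CH:1]=[N:10]/c2ccc(F)cc2)coc2ccc(F)cc12.C/[CH:2]=[CH:11]/[N:8]1CCC[C@H]1[C:3](=O)[OH:9]>>C[C@H:2]([C@H:1](c1coc2ccc(F)cc2c1=O)[NH:10]c1ccc(F)cc1)/[CH:11]=[N+:8]1/CCC[C@H]1[C:3](=O)[O-:9]`, the forecaster thought of C2 attacking C1. OrbMol v2, a neural network potential, gave the numbers.

The reaction is an addition of a proline enamine to an imine.

I read the drawing myself before going on. C1 is the imine carbon. It carries the fused ring system, and N10 carries a fluorinated phenyl ring. C2 and C11 are the double-bonded carbons of the enamine, C2 bears a methyl group, and C11 is bonded to the ring nitrogen N8. Two bonds form, C1-C2 and N10-H9. One bond breaks, H9-O9. C11-C2 drops to a single bond. C1-N10 drops to a single bond. N8-C11 rises to a double bond. In the product N8 has a positive formal charge and O9 a negative one.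

Now the forecaster's reasoning on the height of the barrier. It reasoned that the electron-poor ring should make C1 more electrophilic. It thought the acid contact to N10 should polarise the imine further. It expected the pyrrolidine nitrogen to push density onto C2. Those effects should ease the addition. The forecaster also reasoned that the growing charge separation would have no solvent to stabilise it. It assumed the two partners would be bound to each other beforehand, so little entropy should be lost. Tightening the cyclic arrangement should cost a little free energy.

Then the forecaster's reasoning on the lengths. It argued that moving the proton should neutralise the anion character building on N10. It reasoned that N10 would be only weakly basic until C1-C2 had largely formed. It expected the proton transfer to be coupled to that bond formation and somewhat behind it. It expected C1-C2 to have a length typical of enamine additions to activated imines. It pictured H9-O9 as clearly stretched, with H9 between O9 and N10 and nearer O9.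

I turn to the numbers and take the energy.

The zero is the complex of the two partners, the scale gas-phase free energy (Grimme, 1 atm), unless said otherwise.

The calculation gives an 18.6 kcal/mol barrier. Only one starting conformer was followed. The blind forecast of 12.0 kcal/mol for the barrier turned out 6.6 kcal/mol too low. The product side comes with a 5.0 kcal/mol reaction energy, between the minima at the two ends of the path. The energy of the saddle point was lowered by three tenths of a kcal/mol, a correction fitted to DFT for this class.

I go to the new carbon-carbon contact. The optimised saddle point has C1-C2 measuring 2.21 Å at the transition state. The forecast of 2.05 Å for C1-C2 turned out 0.16 Å too short. The product has C1-C2 measuring 1.58 Å at the product end of the path.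

I want the bond orders next. Bond orders are Wiberg's, from GFN2-xTB. At the saddle point I read a C1-C2 bond order of 0.33 at the transition state. The enamine part shows a C11-C2 bond order of 1.40 and an N8-C11 bond order of 1.40. The imine part shows a C1-N10 bond order of 1.34. The acid group shows an O9-C3 bond order of 1.44. The two bonds to H9 show an N10-H9 bond order of 0.83 and an H9-O9 bond order of 0.06. The proton transfer is ahead of C1-C2 formation, so the guess that it would be behind did not hold.

One atom remains, H9, and I take its new bond to nitrogen. The saddle point has N10-H9 measuring 1.04 Å, and the product has N10-H9 measuring 1.02 Å at the product end of the path.

I finish with the bond that breaks. The reactant has H9-O9 measuring 0.99 Å at the reactant end of the path. The saddle point has H9-O9 measuring 1.74 Å at the transition state. The forecast of 1.20 Å for H9-O9 turned out 0.54 Å too short. The potential's model is ωB97M-V/def2-TZVPD.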